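`[CH2:4](N1CCN(CC1)c1c(cccc1)OC)[C@@:3]1([c:6]2ccccc2)[O:7][CH2:8][CH2:2][O:5][CH2:1]1`

Rings first: a benzene ring with a methoxy group beside its point of attachment sits on a nitrogen of a piperazine ring. The opposite piperazine nitrogen carries the methylene C4, and C4 leads to C3, a dioxane ring carbon that also holds a phenyl ring through C6. Drawn out: `[CH2:4](N1CCN(CC1)c1c(cccc1)OC)[C@@:3]1([c:6]2ccccc2)[O:7][CH2:8][CH2:2][O:5][CH2:1]1`

What happens here is a 1,4-dioxane ring leaving its chair. The moving part runs around that ring as C3-C1-O5-C2-C8-O7, with the oxygens O5 and O7 facing each other across it and C3 the only ring atom bearing substituents. The neural network potential OrbMol v2 produced both energies and geometries. The piperazine and the benzene ring on it stay outside the moving part, riding along on C4.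

The drawing leaves some things open. Which of C4 and C6 points axial on C3, and which equatorial? Is this chair the lower of the two chairs? What shape does the ring fold into at the end of the step?

Taking them in turn: C4 on C3 is equatorial and C6 on C3 is axial in the starting chair. Whether this chair is the lower of the two was not computed. The ring begins as a chair and finishes as a twist-boat. The total pucker of the ring is 0.56 Å in the chair, 0.55 Å at the saddle point and 0.72 Å in the twist-boat.

Next, where the energies come from. The potential imitates ωB97M-V/def2-TZVPD. Now the climb out of the chair. The measure is gas-phase electronic energy, from the starting form. The path crosses a barrier of 9.5 kcal/mol. The path was followed from a single initial conformer. The step ends 5.7 kcal/mol above its start. The twist-boat holds a barrier of 3.8 kcal/mol for the way back. That closes the stretch of path in these notes. This is the first leg of a ring inversion; the way on to the other chair was not computed.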